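The ring in which the bonds change has five atoms, and the reaction as drawn is `CC(=O)/[CH:5]=[N+:1](/C)[O-:2].COC[C:9]#[CH:7]>>COC[C:9]1=[CH:7][O:2][N:1](C)[C@H:5]1C(C)=O`. Three of the five belong to the nitrone, in the row C5, N1, O2. N1 carries the positive charge and a methyl group, and O2 carries the negative charge. C5 is double-bonded to N1 and bears one hydrogen and an acetyl group, whose carbonyl carbon is bonded directly to C5. The other two ring atoms are the ends of the triple bond in the alkyne, which is also an ether. C7 is the terminal carbon and bears a hydrogen, and C9 bears a methoxymethyl group through its methylene carbon. On the carbon end of the nitrone, C5-C9 forms; on its oxygen end, O2-C7 forms. C5-N1 drops to a single bond, and C9-C7 drops to a double bond. The product is a neutral ring of five atoms: the formal charges on N1 and O2 are gone, and C5 is now a stereocentre. 43 reactions that we have computed ourselves make up a card (the numbers of one class's reactions, counted together) of this reaction's class: each is, as drawn, a 1,3-dipolar cycloaddition of a nitrone to an alkyne; these reactions all pair a nitrone with a terminal alkyne; where a reaction has more than one path, the card counts the one that bonds the substituted carbon of the alkyne to the carbon end of the dipole. From one of the card's reactions to the next the group on the nitrone's carbon and the group on the triple bond change; nothing else that is drawn differs among them. All energies here are electronic, at ωB97M-V/def2-TZVP//B3LYP-D3(BJ)/def2-SVP in the gas phase, and a barrier is measured from the separated molecules. The card's median barrier is 9.8 kcal/mol, and eight of ten of its barriers lie between 7.8 kcal/mol and 16.5 kcal/mol. With each member left out in turn, the median of the others misses its barrier by 2.6 kcal/mol on the mean and comes within two kcal/mol for 53% of them. Estimated from the other members alone, this reaction's barrier is 9.6 kcal/mol. Computed, this reaction's barrier comes to 10.8 kcal/mol. Among the card's barriers this one lies inside the span that holds eight of ten. The estimate missed by 1.2 kcal/mol, too low; that is smaller than the card's mean error of 2.6 kcal/mol. At the saddle point, eight of ten of the card's reactions show C5-C9 at 2.22 Å to 2.32 Å; estimate 2.25 Å, calculation 2.23 Å; eight of ten of the card's reactions show O2-C7 at 1.95 Å to 2.09 Å; estimate 2.02 Å, calculation 2.04 Å.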